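Start with the groups at the reacting atoms, as drawn in `C[C:3](=[O:4])[CH:1]=[C:9]=[O:2].Clc1ccc([C:6]#[CH:7])cc1>>C[c:3]1[o:4][cH:7][c:6](-c2ccc(Cl)cc2)[c:9](=[O:2])[cH:1]1`. As drawn, from left to right, this step is a [4+2] cycloaddition of an alpha-oxoketene with an alkyne to a 4H-pyran-4-one. In the ketene, C1 bears one hydrogen and is flanked by two carbons. On one side is C3, a ketone carbon that bears a methyl group and the oxygen O4. On the other is C9, the ketene carbon, double-bonded to C1 and to O2. In the alkyne, C7 is the terminal carbon and bears one hydrogen, while C6 is the internal carbon and bears a para-chlorophenyl group. Two bonds form. The ketone oxygen O4 bonds to the terminal carbon, and O4-C7 is the new bond at that end. The ketene carbon C9 bonds to the internal carbon, and C9-C6 is the new bond at the other end, next to the aryl group. O4-C3 drops to a single bond. C3-C1 rises to a double bond. C1-C9 drops to a single bond. The triple bond C7-C6 drops to a double bond. The product ring has six atoms: the chain O4, C3, C1, C9 from the ketene and C6, C7 from the alkyne. In the product, O4 is the ring oxygen and O2 is the carbonyl oxygen on C9, across the ring from O4. Every structure stays as optimised in the gas phase; a solvent model changes the energy alone; barriers are heights above the separated molecules; all barriers rest on electronic energies from B3LYP-D3(BJ)/def2-SVP. This step has a barrier of 17.0 kcal/mol in the gas phase and one of 20.2 kcal/mol in a conductor-like polarizable continuum model of acetonitrile: the change of medium shifts the barrier by +3.2 kcal/mol. Taking the 277 counted steps of the class together, the same change of medium shifts the barrier by +2.6 kcal/mol in the median, and by +1.4 kcal/mol to +3.3 kcal/mol in eight of ten; this step, itself counted, lies within that span. As for a further step of this class, the class's rule gives that step's barrier in the conductor-like model of acetonitrile as the one in the gas phase plus 2.6 kcal/mol, the margin being 1.2 kcal/mol, the span's greatest distance from the median; what the margin covers is the shift's spread among the counted steps, not a model's error. For the step at hand, 17.0 kcal/mol plus 2.6 kcal/mol gives 19.6 kcal/mol, while the conductor-like model of acetonitrile gives 20.2 kcal/mol, and that leaves 0.6 kcal/mol, inside the margin; with nothing added the gap would be 3.2 kcal/mol. With the geometries unchanged, a better level, ωB97M-V/def2-TZVP, gives this step a gas-phase barrier of 25.1 kcal/mol.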